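What happens to the barrier when the methyl group on this diene is swapped for a trifluoromethyl group?

Let us take it slowly and begin with what is drawn. The methyl member runs like this: `C/[CH:6]=[CH:9]/[CH:8]=[CH2:3].O=C1NC(=O)[CH:1]=[CH:4]1>>C[C@H:6]1[CH:9]=[CH:8][CH2:3][C@H:4]2C(=O)NC(=O)[C@@H:1]12`. The diene is `C/[CH:6]=[CH:9]/[CH:8]=[CH2:3]` and the dienophile is `O=C1NC(=O)[CH:1]=[CH:4]1`. Read the labels along the chain: C3 is a methylene end, then come C8, C9 and C6, and C6 carries the methyl group. On the dienophile, C1 and C4 are the two carbons of the ring's double bond. Two bonds form, C3-C4 and C6-C1, and a new six-membered ring closes. Inside that ring, C8-C9 rises to a double bond, while C3-C8, C9-C6 and C4-C1 drop to a single bond.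

The other member has the diene `FC(F)(F)/[CH:6]=[CH:9]/[CH:8]=[CH2:3]` and the same dienophile. One group differs: the trifluoromethyl group stands on C6, where the methyl group stood. C6 is itself a reacting atom, one that gains a bond. C3, at the other end of the diene, carries neither group.

Two questions are open, then. What does this one change do to the barrier? And what do the new bonds look like at each transition state?

Here the level is ωB97M-V/def2-TZVP//B3LYP-D3(BJ)/def2-SVP in the gas phase, energies are told in electronic energy and a barrier is measured from the separated molecules, save where something else is named. On the barrier, going from the methyl member to the trifluoromethyl member raises the barrier in electronic energy above the separated molecules at ωB97M-V/def2-TZVP//B3LYP-D3(BJ)/def2-SVP in the gas phase by 3.3 kcal/mol, from 11.1 kcal/mol to 14.4 kcal/mol.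

Now look at each transition state. The methyl member's is endo, with the reacting atoms in a ring of six atoms; the trifluoromethyl member's is endo, also with a ring of six atoms. The group sits on C6. The bond to open with is C6-C1. How long is it in each member? The methyl member shows a C6-C1 distance of 2.34 Å at the transition state of the methyl member, and the trifluoromethyl member shows a C6-C1 distance of 2.31 Å at the transition state of the trifluoromethyl member.

By bond order is meant the Wiberg bond order in the IAO basis, at B3LYP-D3(BJ)/def2-SVP. With that in hand, ask about C3-C4 and about how far each new bond has come. Here the two members are about the same in the C3-C4 distance, the share of its change in bond order that C3-C4 has made and the share of its change in bond order that C6-C1 has made, all at the transition state.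

Inside each member, the two new bonds can be set side by side. C3-C4 at the transition state of the methyl member, 2.20 Å, is shorter than C6-C1, 2.34 Å. C6-C1 at the transition state of the trifluoromethyl member, 2.31 Å, is longer than C3-C4, 2.23 Å, and C3-C4 and C6-C1 are about equally far along at the transition state of the trifluoromethyl member.

Where on the path does the saddle point lie? The transition state is early in both members.

And where does the step end? The reaction energy in electronic energy between the separate, relaxed molecules of the two sides at ωB97M-V/def2-TZVP//B3LYP-D3(BJ)/def2-SVP in the gas phase for the methyl member, -47.4 kcal/mol, and that for the trifluoromethyl member, -46.7 kcal/mol, are about the same.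

How far does the effect on the barrier hang on the level? The barrier in electronic energy above the separated molecules at B3LYP-D3(BJ)/def2-SVP in the gas phase for the trifluoromethyl member, 6.8 kcal/mol, is higher than that for the methyl member, 4.4 kcal/mol.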